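Student: What exactly is "the barrier" of this step, when one saddle point seems to carry several numbers?

Tutor: Start with the structures as drawn: `Fc1c(F)c(F)c(/[CH:1]=[CH:2]/[O:7][CH2:8][CH:4]=[CH2:9])c(F)c1F>>Fc1c(F)c(F)c([C@@H:1]([CH2:9][CH:4]=[CH2:8])[CH:2]=[O:7])c(F)c1F`. On the left, C1 carries a benzene ring with five fluorine atoms and is double-bonded to C2. C2 holds the ether oxygen O7, and O7 leads on to the methylene C8. C8 is joined to C4, and C4 is double-bonded to the terminal methylene C9. The atoms C1, C2, O7, C8, C4 and C9 thus make a chain of six, with a double bond at each end of it. On the right, C1 still carries the fluorinated ring, and it now also holds an aldehyde group and a three-carbon chain that ends in a double bond.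

Reading across the arrow, C1-C9 forms and O7-C8 breaks. C2-O7 rises to a double bond and C1-C2 drops to a single bond. C8-C4 rises to a double bond and C4-C9 drops to a single bond. As drawn, from left to right, this step is a Claisen-type [3,3]-sigmatropic rearrangement of an allyl vinyl or allyl aryl ether, sulfide or amine. At the saddle point, the reacting atoms form a ring of six atoms, in a boat shape.

Now to your question. How high does that saddle point lie? From which minimum is its height counted? And what happens to the number when the same structures go to other levels?

Let us fix the terms of the count: unless something else is named, barriers are counted from the reactant at its lowest located minimum and given in electronic energy, in the gas phase, at ωB97M-V/def2-TZVP//B3LYP-D3(BJ)/def2-SVP. On those terms, the step has a barrier of 37.1 kcal/mol in electronic energy above the reactant at its lowest located minimum at ωB97M-V/def2-TZVP//B3LYP-D3(BJ)/def2-SVP in the gas phase.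

Next comes the starting point. The path from the saddle point ends on the reactant side in a minimum, and that minimum is a starting point of its own. The same saddle point then carries a barrier of 36.6 kcal/mol in electronic energy above the minimum at the reactant end of the path at ωB97M-V/def2-TZVP//B3LYP-D3(BJ)/def2-SVP in the gas phase.

Then comes the level. The structures stay as they are, and the method behind the energy changes. Keeping the structures of the saddle point and of the minima on both sides as B3LYP-D3(BJ)/def2-SVP gave them, the barrier in electronic energy above the reactant at its lowest located minimum in the gas phase is 31.3 kcal/mol at B3LYP-D3(BJ)/def2-SVP, 33.0 kcal/mol at B3LYP/6-31G(d), 33.2 kcal/mol at PBE0-D3(BJ)/def2-TZVP and 37.1 kcal/mol at ωB97M-V/def2-TZVP. Each of the next two shifts starts from the level that produced the geometries. Going from B3LYP-D3(BJ)/def2-SVP to B3LYP/6-31G(d)//B3LYP-D3(BJ)/def2-SVP, in electronic energy in the gas phase, raises the barrier, counted from the reactant at its lowest located minimum, by 1.7 kcal/mol. In the same way, going from B3LYP-D3(BJ)/def2-SVP to PBE0-D3(BJ)/def2-TZVP//B3LYP-D3(BJ)/def2-SVP, in electronic energy in the gas phase, raises the barrier, counted from the reactant at its lowest located minimum, by 1.9 kcal/mol.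

Where does the step lead? It leads to the aldehyde on the right. The path has a -9.8 kcal/mol reaction energy in electronic energy between the minima at the two ends of the path at B3LYP-D3(BJ)/def2-SVP in the gas phase. The step has a -12.7 kcal/mol reaction energy in electronic energy between the minima at the two ends of the path at ωB97M-V/def2-TZVP//B3LYP-D3(BJ)/def2-SVP in the gas phase.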